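A: Next to the metal in `Brc1ccc([C@H]2O[C@@H]2[C:6](c2ccc3c(c2)CCCC3)=[O:2])cc1.[RuH:1]<-1<-2<-3<-4<-5<-6([N](S(=O)(=O)C)CC[NH2:5]6)<-[cH]6[c]1(C)[cH]5[c]2([cH]4[c]36C)C>>Brc1ccc([C@H]2O[C@@H]2[C@H:6](c2ccc3c(c2)CCCC3)[OH:2])cc1.[Ru:1]1<-2<-3<-4<-5<-6(<-[c]7([cH]2[c]3(C)[cH]6[c]5(C)[cH]47)C)[N](CC[NH:5]1)S(=O)(C)=O` sit the hydrogen H1 on Ru1 and the amine N5 with its hydrogen H5.
B: In the starting complex Ru1 holds mesitylene and a mesylated ethylenediamine, and the partner is a ketone, with O2 on C6, flanked by an epoxide bearing a bromophenyl group and by a tetralin group.
A: The energies and structures are those of OrbMol v2 (a neural network potential).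
B: Which atoms move, then?
A: The hydrogens H1 and H5 travel from the metal complex to the ketone. In the drawing C6-H1 and O2-H5 form while Ru1-H1 and N5-H5 break.
B: What happens here is the reduction of a carbonyl group by a ruthenium hydride and the amine bound beside it.
A: The drawn end holds an alcohol on C6 with the epoxide still in place, and Ru1 keeps N5 as an amide nitrogen.
B: The drawing leaves questions open. How do the partners sit at the outset?
A: At the start and at the end the two drawn molecules make up one complex.
B: Where does the aromatic ring on C6 lie?
A: The aromatic ring on C6 points away from the ring ligand of Ru1, and the opposite arrangement was not computed.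
B: Do both hydrogens travel in one stretch?
A: A stop on the way, at an ion pair in which only the hydride has moved, is not ruled out by this method, and it would mean a second saddle point.
B: What shape does the saddle point take?
A: At the top C6-H1 comes to 1.20 Å, and at the top O2-H5 comes to 1.34 Å. Ru1-H1 reads 1.92 Å at the top, and N5-H5 stands at 1.17 Å at the top.
B: And the two bonds being bridged?
A: O2-C6 is 1.33 Å at the top, and Ru1-N5 is 2.10 Å at the top. The angle Ru1-H1-C6 measures 155° at the top, and the angle N5-H5-O2 measures 167° at the top.
B: How far along is the transfer?
A: At the saddle point the hydride lies nearer to carbon than to the metal but still bridges both, and the proton is on the move.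
B: What about the shape at the outset and at the finish?
A: No bond lengths are given for the start and the end, as too few were checked.
B: And the energies?
A: OrbMol v2 approximates ωB97M-V/def2-TZVPD, and a small network taught at that level on similar steps corrected its electronic energies.
B: Electronic energies hold no zero-point energy, while a hydrogen moves in this step.
A: Numbers mean gas-phase electronic energy, counted from the starting form.
B: The step demands a climb of 14.0 kcal/mol to the saddle point.
A: The barrier counts from a single conformer and arrangement of the partners, and a lower one is not ruled out.
B: The step ends 1.2 kcal/mol above its start, and that leaves a barrier of 12.8 kcal/mol for the way back.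
A: Only this one step of the cycle was computed.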